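What bonds change in the step `COC(=O)[C:8](S(C)(=O)=O)=[N+:6]=[N-:7].FC(F)[C:5]#[CH:4]>>COC(=O)[C@@:8]1(S(C)(=O)=O)[N:6]=[N:7][CH:4]=[C:5]1C(F)F`, and what margin does its calculation leave for a further step of the same class?

On the left, C8 of `COC(=O)[C:8](=[N+:6]=[N-:7])S(C)(=O)=O` carries a methyl ester group and a methanesulfonyl group. It is doubly bonded to N6, which bears the formal positive charge and is doubly bonded in turn to the end nitrogen N7, which bears the formal negative charge. Its partner `[CH:4]#[C:5]C(F)F` has a triple bond between C4 and C5: C4 is the end carbon and carries a hydrogen, and C5 carries a difluoromethyl group.

The step drawn here, read from left to right, is a 1,3-dipolar cycloaddition of a diazo compound to an alkyne.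

The product `COC(=O)[C@@:8]1(S(C)(=O)=O)[N:6]=[N:7][CH:4]=[C:5]1C(F)F` is a neutral ring of five atoms, read round as C8, N6, N7, C4, C5. Two bonds are new on the product side. C8-C5 forms between the diazo carbon and the alkyne carbon bearing the difluoromethyl group. N7-C4 forms between the end nitrogen and the alkyne carbon bearing the hydrogen. No atom leaves either molecule, and no bonded pair comes apart. C8-N6 drops to a single bond. The triple bond C5-C4 stands as a double bond in the ring. The formal charges on N6 and N7 are gone. C8, which has three neighbours on the left, has four on the right: the ester carbon, the sulfur, N6 and C5, and the product is drawn with a defined configuration at this centre.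

Electronic energies in the gas phase are used throughout; each reaction energy is taken between the separate, relaxed molecules of the two sides; the geometries come from B3LYP-D3(BJ)/def2-SVP and stay the same at both levels.

This step's reaction energy reads -45.3 kcal/mol at M06-2X/def2-TZVP and -50.5 kcal/mol at ωB97M-V/def2-TZVP, a shift of -5.2 kcal/mol.

Within the class, over 479 counted steps, the median shift is -5.3 kcal/mol and eight of ten fall between -6.2 kcal/mol and -4.4 kcal/mol; this step is among those counted and lies inside that span.

Given a further step of the class, the estimate of the reaction energy at ωB97M-V/def2-TZVP is the value at M06-2X/def2-TZVP less 5.3 kcal/mol, allowing 0.9 kcal/mol, that span's farthest reach from its median; the margin is on the shift between the two levels alone, not on how accurate either level is.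

On this step: -45.3 kcal/mol less 5.3 kcal/mol gives -50.6 kcal/mol; the value computed at ωB97M-V/def2-TZVP is -50.5 kcal/mol, a gap of 0.1 kcal/mol, inside the margin.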